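`COc1ccc(-c2ccc(-[c:5]3[n:8][s:2][c:7](=O)[o:1]3)o2)cc1`

Which bonds have to be made and broken, and between which of the labelled atoms C5, N8, S2, C7 and O1? Read them from the reaction as drawn: `COc1ccc(-c2ccc(-[c:5]3[n:8][s:2][c:7](=O)[o:1]3)o2)cc1>>COc1ccc(-c2ccc([C:5]#[N+:8][S-:2])o2)cc1.O=[C:7]=[O:1]`. The step drawn here, read from left to right, is a loss of carbon dioxide from a 1,3,4-oxathiazol-2-one to a nitrile sulfide.

On the left you have one molecule, and its reacting part is a five-membered ring. Walk round it: C5, N8, S2, C7, O1, and back to C5. What sits on these atoms? C5 carries a furan ring, joined through a carbon next to the furan oxygen. The other carbon next to that oxygen bears a phenyl ring, and a methoxy group stands para to the furan on that phenyl ring. C7 bears a carbonyl oxygen outside the ring, and its neighbours in the ring are S2 and O1. N8, S2 and O1 carry no substituent.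

Which bonds break? Two of them: C5-O1 and S2-C7. Both are ring bonds, and with both gone the ring comes apart into two molecules. And what is made? You will find no pair of atoms that were apart and are now bonded. The new bonding lies between neighbours. C5-N8 is a triple bond in the product, and C7-O1 rises to a double bond. C7 now stands between its two oxygens as carbon dioxide. In the other product, C5 still bears the furan ring, N8 carries a formal positive charge, and S2 is the terminal atom with a formal negative charge.

Electronic energies in the gas phase, barriers from the reactant at its lowest located minimum; both levels on geometries from B3LYP-D3(BJ)/def2-SVP. The barrier of this step: 34.6 kcal/mol at B3LYP/def2-SVP; 34.4 kcal/mol at B3LYP-D3(BJ)/def2-SVP; the move, -0.2 kcal/mol. Its class, 97 steps computed alike, has a median of -0.2 kcal/mol for that change, with eight of ten from -0.4 kcal/mol to -0.1 kcal/mol: this step lies inside that span. The class's median move, -0.2 kcal/mol, is small: what counts on a next step of this class computed alike is the allowance: the barrier at B3LYP/def2-SVP with the median added came within 0.2 kcal/mol of the barrier at B3LYP-D3(BJ)/def2-SVP in eight of ten or more of these steps. On this step itself 34.6 kcal/mol with the median added gives 34.4 kcal/mol, 0.0 kcal/mol from the 34.4 kcal/mol at B3LYP-D3(BJ)/def2-SVP: within that allowance. This step's barrier is better taken from ωB97M-V/def2-TZVP, which on the same geometries gives 41.8 kcal/mol.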